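`FC(F)(F)c1cccc([N:4]=[N+:2]=[N-:9])c1.C[CH:1]=[CH2:6]`

As drawn, the azide carries its aryl ring on N4, and that ring bears a trifluoromethyl group meta to N4. N2 is the central nitrogen and N9 the bare terminus. In the alkene, C1 bears the methyl group and C6 is a methylene end. The reaction as drawn is `FC(F)(F)c1cccc([N:4]=[N+:2]=[N-:9])c1.C[CH:1]=[CH2:6]>>C[C@H:1]1[N:4](c2cccc(C(F)(F)F)c2)[N:2]=[N:9][CH2:6]1`.

As drawn, from left to right, this step is a 1,3-dipolar cycloaddition of an azide to an alkene.

Two bonds form, N4-C1 and N9-C6, and they close a ring of five atoms. C1-C6 drops to a single bond. N4-N2 drops to a single bond as well. In the ring, the methyl-bearing carbon ends up beside the aryl-bearing nitrogen.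

The forecaster reasoned that the gain of two sigma bonds would be partly paid for by the loss of the delocalized azide system and the alkene pi bond. The forecaster argued that the nitrogen termini would be poorly polarized for a match with an unactivated alkene. The forecaster judged that the trifluoromethyl group would give only slight help because it was meta and inductive. The forecaster concluded that a barrier would stand in the way. The forecaster expected a clearly downhill reaction because two sigma bonds would replace one pi bond and one weak azide pi interaction.

How high is the barrier, then? The setting, unless another is named: electronic energy, ωB97M-V/def2-TZVP//B3LYP-D3(BJ)/def2-SVP, the gas phase, with a barrier measured from the separated molecules. The calculation arrives at a barrier of 18.5 kcal/mol at ωB97M-V/def2-TZVP//B3LYP-D3(BJ)/def2-SVP in the gas phase, in electronic energy, above the separated molecules. The blind forecast of 23.5 kcal/mol for the barrier in electronic energy above the separated molecules at ωB97M-V/def2-TZVP//B3LYP-D3(BJ)/def2-SVP in the gas phase lies 5.0 kcal/mol over the calculated value.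

That figure is one of several for one and the same saddle point. Zero-point energy comes next, with a barrier of 19.7 kcal/mol at ωB97M-V/def2-TZVP//B3LYP-D3(BJ)/def2-SVP in the gas phase, in electronic energy with zero-point energy, above the separated molecules. Enthalpy brings a barrier of 19.1 kcal/mol at ωB97M-V/def2-TZVP//B3LYP-D3(BJ)/def2-SVP in the gas phase, in enthalpy, above the separated molecules.

The free energy of activation is the difference in Gibbs free energy between the saddle point and the starting state, and it is the quantity that enters a rate expression. The harmonic treatment yields a barrier of 31.8 kcal/mol at ωB97M-V/def2-TZVP//B3LYP-D3(BJ)/def2-SVP in the gas phase, in free energy (harmonic, 1 atm), above the separated molecules. The treatment of low modes after Grimme yields a barrier of 32.7 kcal/mol at ωB97M-V/def2-TZVP//B3LYP-D3(BJ)/def2-SVP in the gas phase, in free energy (low modes after Grimme, 1 atm), above the separated molecules. Moving to the other standard state gives a barrier of 29.9 kcal/mol at ωB97M-V/def2-TZVP//B3LYP-D3(BJ)/def2-SVP in the gas phase, in free energy (harmonic, 1 M), above the separated molecules. The Grimme treatment at that standard state comes to a barrier of 30.8 kcal/mol at ωB97M-V/def2-TZVP//B3LYP-D3(BJ)/def2-SVP in the gas phase, in free energy (low modes after Grimme, 1 M), above the separated molecules.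

Every value so far counts from the separated molecules. The two partners also form a complex, a minimum at the reactant end of the path, and this makes a second starting point. Counted from that complex, the saddle point has a barrier of 23.1 kcal/mol at ωB97M-V/def2-TZVP//B3LYP-D3(BJ)/def2-SVP in the gas phase, in electronic energy, above the complex of the two partners. The same complex gives a barrier of 25.2 kcal/mol at ωB97M-V/def2-TZVP//B3LYP-D3(BJ)/def2-SVP in the gas phase, in free energy (low modes after Grimme, 1 atm), above the complex of the two partners.

Where does the step lead? The step has a reaction energy of -32.0 kcal/mol at ωB97M-V/def2-TZVP//B3LYP-D3(BJ)/def2-SVP in the gas phase, in electronic energy, between the separate, relaxed molecules of the two sides. The blind forecast of -21.0 kcal/mol for the reaction energy in electronic energy between the separate, relaxed molecules of the two sides at ωB97M-V/def2-TZVP//B3LYP-D3(BJ)/def2-SVP in the gas phase lies 11.0 kcal/mol over the calculated value. The complex and the product show a reaction energy of -23.4 kcal/mol at B3LYP-D3(BJ)/def2-SVP in the gas phase, in electronic energy, between the minima at the two ends of the path. The path has a reaction energy of -27.4 kcal/mol at ωB97M-V/def2-TZVP//B3LYP-D3(BJ)/def2-SVP in the gas phase, in electronic energy, between the minima at the two ends of the path.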